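Start at the reactant end of the path, where no bond has begun to change and the two partners are still separate molecules: `Br[C:6]#[N+:7][O-:4].CO/[CH:8]=[CH:9]/C=O>>CO[C@H:8]1[O:4][N:7]=[C:6](Br)[C@@H:9]1C=O`.

The step drawn here, read from left to right, is a 1,3-dipolar cycloaddition of a nitrile oxide to an alkene.

Go through the left side atom by atom. The nitrile oxide is a short chain: a bromine sits on C6, C6 is triple-bonded to N7, and N7 is bonded to O4. N7 carries the formal plus charge and O4 the formal minus charge. The bromine is the only substituent on this partner.

The alkene has C8 double-bonded to C9. C8 bears a methoxy group and one hydrogen. C9 bears a formyl group and one hydrogen. As drawn, the methoxy and formyl groups stand on opposite sides of the double bond. The formyl carbon carries no label and stays outside the reacting atoms, but its group sits directly on C9.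

Now the bond changes. Two bonds form: C6-C9 and O4-C8. No bond breaks in the drawing. C6-N7 drops to a double bond, and C9-C8 drops to a single bond. Keep track of which ends meet: C6, the carbon with the bromine, joins C9, the carbon with the formyl group. O4 joins C8, the carbon with the methoxy group.

Then read the right side. The product is a neutral molecule with one five-membered ring, running O4, N7, C6, C9, C8 and back to O4. The formal charges on N7 and O4 are gone. C6 keeps its bromine and is now double-bonded to N7. C8 now has two oxygens on it, the methoxy oxygen and ring atom O4. C9 keeps its formyl group and is bonded to C6 and C8. Both C8 and C9 are drawn as stereocentres, each with its one hydrogen still in place.

At the saddle point, the reacting atoms form a ring of five atoms. In the transition state, the formyl group's C=O is s-cis to the reacting C8-C9 double bond.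

Counted from the complex of the two partners, the energies are electronic, at B3LYP-D3(BJ)/def2-SVP in the gas phase; how far a bond has come is measured by the share made of its change in Wiberg bond order from end to end of the path. The barrier comes to 11.9 kcal/mol, the reaction energy to -38.0 kcal/mol. The saddle point in numbers: C6-C9 2.27 Å (bond order 0.25) and O4-C8 2.39 Å (bond order 0.18). 22%: so far, on the mean, the two forming bonds have come at the saddle point; over 1,461 steps of the class, computed alike, the median is 26%, and the middle eight tenths run from 21% to 31%: this step lies at the lower edge of that span, within a point of its end. Up to a reaction energy of -34.6 kcal/mol, their median, these steps make up the more downhill half, with saddle points at a median of 24%; the other half at 29%: in this class the bonds have come less far at the saddle points of the more downhill steps; this step is of the more downhill half. Its class beside two others computed alike, in the order of their median reaction energies; each gives that median and the median of how far the bonds have come at the saddle points: this step's class, 1,461 steps: -34.6 kcal/mol, 26%; a hetero-Diels-Alder reaction of a heterodiene with an alkene, 165 steps: -29.0 kcal/mol, 35%; a [1,5]-sigmatropic hydrogen shift, 508 steps: -3.4 kcal/mol, 49%. On a next step of this step's class allow for 5 points to either side of the class's median: eight of ten or more of its steps lie within that; less far the more downhill that next step is. For steps of this kind the more reliable ωB97M-V/def2-TZVP puts the reaction energy about 10 kcal/mol lower than B3LYP-D3(BJ)/def2-SVP does, which would make it about -48 kcal/mol for this step. At ωB97M-V/def2-TZVP the median reaction energy for this step's class would be about -45 kcal/mol in place of -34.6 kcal/mol.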